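A: Start with the four-membered ring of `COC[C@@H:6]1[CH:9]=[C:1](OC)[C:3]1=O`. C3 is the carbonyl carbon, C1 next to it carries a methoxy group, C9 carries one hydrogen, and C6 carries a hydrogen and a methoxymethyl group.

B: So C6 is the one stereocentre, and it is joined directly to the carbonyl carbon. What about the ring bonds?

A: C1-C9 is the double bond of the ring as drawn, with the methoxy group on its end next to the carbonyl. C3-C6, C3-C1 and C9-C6 are single bonds.

B: And the other side of the arrow?

A: The other side is `COC/[CH:6]=[CH:9]/[C:1](OC)=[C:3]=O`, an open chain with the same atoms. C3 has a double bond to C1 and a double bond to its oxygen: a ketene.

B: Then what has to happen to get from one structure to the other?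

A: C3-C6 breaks. No atom enters or leaves, and no new bond forms. C9-C6 rises to a double bond, C3-C1 rises to a double bond, and C1-C9 drops to a single bond.

B: That is one bond broken and three bonds changing order?

A: Yes, all in the same step and all among the ring carbons. The oxygen stays on C3, the methoxy group stays on C1, and the methoxymethyl group stays on C6.

B: What becomes of C6 as drawn?

A: C6 keeps its hydrogen, has a double bond to C9 and is no longer a stereocentre. The methoxymethyl group and C1 stand trans across C9-C6.

B: How high is the barrier to breaking C3-C6?

A: No structure was relaxed in a solvent: each number there rests on single points at the gas-phase geometries and is set against the gas phase; energies are electronic, at B3LYP-D3(BJ)/def2-SVP, the barrier counted from the minimum at the reactant end of the path; 0.5 kcal/mol or less counts as about the same. For this ring opening the calculation finds a barrier of 28.0 kcal/mol in the gas phase.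

B: With the conductor-like model, acetonitrile raises the barrier by 0.8 kcal/mol; toluene raises it by 0.4 kcal/mol: the second counts as about the same as in the gas phase.

A: With SMD, acetonitrile raises the barrier by 1.1 kcal/mol; toluene raises it by 0.7 kcal/mol.

B: The conductor-like model and SMD lie within 0.5 kcal/mol of each other in the barrier, for each solvent.

A: Charges are IAO charges.

B: The labelled atoms are the ring carbons of the reactant as drawn, C1 with the methoxy group, C3 of the carbonyl, C6 with the methoxymethyl group and C9 with its hydrogen; C3-C6 breaks, C3-C1 and C9-C6 each rise to a double bond, and C1-C9 drops to a single bond.

A: At the transition state the labelled atoms bear about as much charge, signs aside, as at the reactant end of the path. Of every 100 steps computed alike whose labelled atoms bear about as much charge, signs aside, at the transition state, acetonitrile in the conductor-like model lowers the barrier in 51, leaves it about the same in 33 and raises it in 16: this step is one of the 16 with the higher barrier; in SMD acetonitrile raises this step's barrier.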